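Student: How does the ring in `CC1=C=NCOC1` come apart, and where along the way does the top of the barrier sit?

Start with what the drawing shows. With labels the reaction is `C[C:2]1=[C:5]=[N:1][CH2:6][O:7][CH2:9]1>>[O:7]=[CH2:6].C[C:2]([C:5]#[N:1])=[CH2:9]`. The reactant is a ring of six atoms. C2 carries a methyl group and is joined to C5 by a double bond, and C5 in turn is doubly bonded to N1. The rest of the ring is a methylene C6 on N1, the oxygen O7, and a second methylene C9 that leads back to C2. So O7 sits between two methylene groups, and each of these is tied to one end of the three cumulated atoms.

Now compare with the products, `[CH2:6]=[O:7]` and `[CH2:9]=[C:2](C)[C:5]#[N:1]`. C6-N1 breaks and C9-O7 breaks. C6-O7 rises to a double bond, and C9-C2 rises to a double bond. C2-C5 drops to a single bond, while N1 and C5 end up as a cyano group. All six ring atoms take part, and they make up the ring of six atoms at the transition state.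

What would one expect from the structures alone? A forecaster reasoned that the cumulated unit sits uneasily inside a ring, and that its release should add to the drive from the new cyano and carbonyl groups. It therefore expected a barrier under that of an ordinary ring fragmentation of this type. The forecaster pictured both breaks passing through one transition state, with no intermediate expected between reactant and products. It reasoned that the lone pair on nitrogen could fold into the bond to C5 and push C6 away, with O7 expected to steady the positive character on C6. On that reasoning C6-N1 should stretch ahead of C9-O7. The forecaster thought the release of energy should keep the transition state from the far end of the path, yet it reasoned that two bonds would have to stretch first, so it expected a central position.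

Now walk the path. Two conventions to begin with: what follows is electronic energy at B3LYP-D3(BJ)/def2-SVP in the gas phase wherever nothing else is named, with each barrier counted from the minimum at the reactant end of the path, and bond orders are Wiberg bond orders in the IAO basis. On the way up, look at the two breaking bonds side by side: at 26% of the stretch of the path in which the bonds change the electronic energy at B3LYP-D3(BJ)/def2-SVP in the gas phase is 8.2 kcal/mol above the minimum at the reactant end of the path, with C6-N1 at 1.93 Å (bond order 0.52), C9-O7 at 1.55 Å (0.78). A little further on stands the saddle point, and the transition state comes at 35% of the stretch of the path in which the bonds change. There, at the transition state, C9-O7 is less advanced than C6-N1. Its height comes out as a 9.1 kcal/mol barrier in electronic energy above the minimum at the reactant end of the path at B3LYP-D3(BJ)/def2-SVP in the gas phase. A second functional on the same geometry gives a 10.9 kcal/mol barrier in electronic energy above the minimum at the reactant end of the path at ωB97M-V/def2-TZVP//B3LYP-D3(BJ)/def2-SVP in the gas phase. On the height, the blind forecast of 22.0 kcal/mol for the barrier in electronic energy above the minimum at the reactant end of the path at B3LYP-D3(BJ)/def2-SVP in the gas phase lies 12.9 kcal/mol over the calculated value. As to location, the blind forecast that the transition state would be central holds: judged by how far the bond changes have come, the transition state is central.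

Next, look for the mark at which each breaking bond passes its midpoint: C6-N1 reaches half of its change at 31% of the stretch of the path in which the bonds change, and C9-O7 reaches half of its change at 47% of that stretch. The sequence: the blind forecast that C6-N1 would change before C9-O7 along the path has the numbers leaning for it: they put C6-N1 ahead, though not by enough on every measure for a firm call. The forecast that the path would run in one stage holds: the path has a single stage.

Finally, go to the product end and see what remains between the two fragments: at 99% of the stretch of the path in which the bonds change the electronic energy at B3LYP-D3(BJ)/def2-SVP in the gas phase is 16.8 kcal/mol below the minimum at the reactant end of the path, with C6-N1 at 2.53 Å (bond order 0.05), C9-O7 at 2.37 Å (0.06).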